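In `CC(=O)[N-:4][N+:3](C)=[CH2:5].CS[C:6]#[CH:7]>>CS[C:6]1=[CH:7][N:4](C(C)=O)[N:3](C)[CH2:5]1`, two bonds have to be made, C5-C6 and N4-C7, while C5-N3 drops to a single bond and C6-C7, drawn triple on the left, is drawn double on the right. As drawn, from left to right, this step is a 1,3-dipolar cycloaddition of an azomethine imine to an alkyne. The azomethine imine is a chain of three atoms: C5, a methylene carbon, is double-bonded to N3, which bears a methyl group and the formal positive charge, and N3 is singly bonded to N4, which bears an acetyl group and the formal negative charge. The alkyne is terminal: C6 bears a methylthio group and C7 bears a hydrogen. As drawn, C5 meets the sulfur-bearing carbon C6, and N4 meets the hydrogen-bearing carbon C7. New in the product is a five-membered ring of N3, N4, C7, C6 and C5, and both formal charges are gone. C5 is now a ring methylene between N3 and C6, N4 bears C7 beside its acetyl group, and C6 carries the methylthio group on the ring double bond. Counted from the separated molecules: electronic energies, gas phase, geometries from B3LYP-D3(BJ)/def2-SVP throughout. -7.6 kcal/mol: by so much this step's barrier moves from B3LYP/def2-SVP, 12.5 kcal/mol, to B3LYP-D3(BJ)/def2-SVP, 4.9 kcal/mol. Computed alike, 392 steps of its class show a median move of -8.6 kcal/mol; eight of ten are found in the span from -10.1 kcal/mol to -7.3 kcal/mol: this step lies inside that span. Take what B3LYP/def2-SVP gives for the barrier of a next step computed alike, add the class's median, and the result estimates the B3LYP-D3(BJ)/def2-SVP barrier within an allowance of 1.5 kcal/mol: the sum lay that near in eight of ten or more of the steps counted. Left as it stands, this step's 12.5 kcal/mol at B3LYP/def2-SVP lies 7.6 kcal/mol from its barrier at B3LYP-D3(BJ)/def2-SVP; with the median added the sum reads 3.9 kcal/mol and misses by 1.0 kcal/mol: within the allowance. The 392 steps counted include this step.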